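`CN(C)[C:6](=[S:1])[O:7][CH2:9]/[CH:3]=[CH:2]/C=O`

Student: When someone quotes "the barrier" of this step, which number is that?

Tutor: Start with the drawing, before any energy. C6 carries a dimethylamino group and is joined to S1 by a double bond and to O7 by a single bond. O7 sits on the methylene carbon C9, C9 sits on C3, and C3 is double-bonded to C2, which carries a carbonyl group. The step reads `CN(C)[C:6](=[S:1])[O:7][CH2:9]/[CH:3]=[CH:2]/C=O>>CN(C)[C:6]([S:1][C@H:2](C=O)[CH:3]=[CH2:9])=[O:7]`. The step drawn here, read from left to right, is a [3,3] rearrangement of an O-allylic thiono compound to the S-allylic thiolo compound, drawn as one step. S1-C2 forms and O7-C9 breaks. In the drawing, C6-O7 rises to a double bond and S1-C6 drops to a single bond. Likewise, C9-C3 rises to a double bond and C3-C2 drops to a single bond. At the transition state the reacting atoms form a ring of six atoms, in a chair.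

How high does that saddle point stand? And how does its height read once the kind of energy or the method changes? One convention comes first: the level is ωB97M-V/def2-TZVP//B3LYP-D3(BJ)/def2-SVP in the gas phase, the energies are given in electronic energy and a barrier is counted from the minimum at the reactant end of the path, unless something else is named. In those terms the calculation finds a barrier that comes to 34.8 kcal/mol above the minimum at the reactant end of the path, in electronic energy at ωB97M-V/def2-TZVP//B3LYP-D3(BJ)/def2-SVP in the gas phase.

Now go from one kind of energy to the next. Zero-point energy is the vibrational energy that a molecule keeps even in its lowest vibrational state. Including it, the step has a barrier that comes to 33.4 kcal/mol above the minimum at the reactant end of the path, in electronic energy with zero-point energy at ωB97M-V/def2-TZVP//B3LYP-D3(BJ)/def2-SVP in the gas phase. Seen from the geometry's own level, the barrier, counted from the minimum at the reactant end of the path, falls by 1.4 kcal/mol when electronic energy with zero-point energy takes the place of electronic energy at B3LYP-D3(BJ)/def2-SVP in the gas phase. Enthalpy brings a barrier that comes to 33.0 kcal/mol above the minimum at the reactant end of the path, in enthalpy at ωB97M-V/def2-TZVP//B3LYP-D3(BJ)/def2-SVP in the gas phase. On that same footing, the barrier, counted from the minimum at the reactant end of the path, falls by 1.8 kcal/mol when enthalpy takes the place of electronic energy at B3LYP-D3(BJ)/def2-SVP in the gas phase. Free energy in the harmonic treatment brings a barrier that comes to 35.1 kcal/mol above the minimum at the reactant end of the path, in free energy (harmonic, 1 atm) at ωB97M-V/def2-TZVP//B3LYP-D3(BJ)/def2-SVP in the gas phase. Here too there is a shift to place: the barrier, counted from the minimum at the reactant end of the path, moves by 0.3 kcal/mol when free energy (harmonic, 1 atm) takes the place of electronic energy at B3LYP-D3(BJ)/def2-SVP in the gas phase: the two values count as about the same. Once the low modes are handled in the other way, the step has a barrier that comes to 34.2 kcal/mol above the minimum at the reactant end of the path, in free energy (low modes after Grimme, 1 atm) at ωB97M-V/def2-TZVP//B3LYP-D3(BJ)/def2-SVP in the gas phase.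

The standard state is the last thing to change. For the harmonic treatment the calculation then has a barrier that comes to 35.1 kcal/mol above the minimum at the reactant end of the path, in free energy (harmonic, 1 M) at ωB97M-V/def2-TZVP//B3LYP-D3(BJ)/def2-SVP in the gas phase. For the other treatment of the low modes it has a barrier that comes to 34.2 kcal/mol above the minimum at the reactant end of the path, in free energy (low modes after Grimme, 1 M) at ωB97M-V/def2-TZVP//B3LYP-D3(BJ)/def2-SVP in the gas phase.

Next, hold the geometries and change the method. The barrier in electronic energy above the minimum at the reactant end of the path in the gas phase, always with the saddle point and the minima on both sides as optimised at B3LYP-D3(BJ)/def2-SVP, comes to 29.1 kcal/mol at B3LYP-D3(BJ)/def2-SVP, 35.1 kcal/mol at M06-2X/6-311+G(d,p), 36.5 kcal/mol at M06-2X/6-31G(d), 34.2 kcal/mol at ωB97X-D/6-311+G(d,p) and 34.8 kcal/mol at ωB97M-V/def2-TZVP. Taking the gaps one at a time, with B3LYP-D3(BJ)/def2-SVP as the reference, M06-2X/6-311+G(d,p)//B3LYP-D3(BJ)/def2-SVP gives a barrier, counted from the minimum at the reactant end of the path, that is 6.0 kcal/mol higher, in electronic energy in the gas phase. In the same way, with B3LYP-D3(BJ)/def2-SVP as the reference, M06-2X/6-31G(d)//B3LYP-D3(BJ)/def2-SVP gives a barrier, counted from the minimum at the reactant end of the path, that is 7.4 kcal/mol higher, in electronic energy in the gas phase. Lastly, with B3LYP-D3(BJ)/def2-SVP as the reference, ωB97X-D/6-311+G(d,p)//B3LYP-D3(BJ)/def2-SVP gives a barrier, counted from the minimum at the reactant end of the path, that is 5.1 kcal/mol higher, in electronic energy in the gas phase.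

One question remains: where does the step lead? The geometry's own level reports a 1.9 kcal/mol reaction energy between the minima at the two ends of the path, in electronic energy at B3LYP-D3(BJ)/def2-SVP in the gas phase. The home level reports a -1.1 kcal/mol reaction energy between the minima at the two ends of the path, in electronic energy at ωB97M-V/def2-TZVP//B3LYP-D3(BJ)/def2-SVP in the gas phase.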